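`C[CH:3](C)[O:9]/[CH:4]=[N:6]/N`

C3-N6 forms and C3-O9 breaks in `C[CH:3](C)[O:9]/[CH:4]=[N:6]/N>>C[CH:3](C)[N:6](N)[CH:4]=[O:9]`. The steps of one class all share one pattern of changing bonds between the same elements; in this step a carbon-nitrogen bond forms, a carbon-oxygen bond breaks, a carbon-oxygen single bond becomes a double bond and a carbon-nitrogen double bond becomes a single bond; the members are steps that start from one molecule, taken from two public data sets and computed anew. In the steps of one class the same bonds change and the same ones share an atom; the members have at most 9 non-hydrogen atoms. The reactant is an open chain with one double bond, C4-N6, between carbon and nitrogen. C3 is the central carbon of an isopropyl group: it carries two methyl groups and one hydrogen, and its fourth bond goes to O9. O9 is the oxygen that links this group to C4, and C4 carries one hydrogen besides O9 and N6. N6 carries an amino group as its other substituent. O9 and N6 both stand on C4, so the isopropyl group shifts between two atoms that are one atom apart, from oxygen to nitrogen. At the saddle point C3, O9, C4 and N6 form a ring of four atoms. In the same step C4-O9 rises to a double bond and C4-N6 drops to a single bond. The product is a formamide: C4 bears the carbonyl oxygen O9 along with its hydrogen, and N6 is a nitrogen with three substituents, the isopropyl group, the amino group and the formyl carbon C4. Both barriers are electronic energies in the gas phase, counted from the minimum at the reactant end of the path, on geometries from B3LYP-D3(BJ)/def2-SVP. From B3LYP-D3(BJ)/def2-SVP to ωB97M-V/def2-TZVP this step's barrier goes from 53.3 kcal/mol to 57.5 kcal/mol: by +4.2 kcal/mol. Its class, 50 steps computed alike, has a median of +1.5 kcal/mol for that change, with eight of ten from +0.1 kcal/mol to +4.7 kcal/mol: this step lies inside that span. A median move of +1.5 kcal/mol is less than the scatter around it: the allowance counts for more than the median; the barrier at ωB97M-V/def2-TZVP of a next step computed alike is estimated by its barrier at B3LYP-D3(BJ)/def2-SVP with the class's median added, give or take 3.2 kcal/mol: in the class itself that held for eight of ten or more of the steps. If nothing is added, this step's barrier at B3LYP-D3(BJ)/def2-SVP is 4.2 kcal/mol off the one at ωB97M-V/def2-TZVP; with the median added the sum reads 54.8 kcal/mol and misses by 2.7 kcal/mol: within the allowance. This step belongs to the 50 steps counted.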